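Bonds to keep track of in `CO[C:6]1=[CH:4][C@H:9](c2ccncc2)[C:5]1=O>>CO[C:6](/[CH:4]=[CH:9]/c1ccncc1)=[C:5]=O`: C5-C9 is the one that breaks, and C5-C6, C4-C9 and C6-C4 are the three that change order. Every one of these links atoms already joined in the reactant, so no pair of unconnected atoms gets a new bond.

As drawn, from left to right, this step is an electrocyclic ring opening of a cyclobutenone to a vinylketene.

The reactant, `CO[C:6]1=[CH:4][C@H:9](c2ccncc2)[C:5]1=O`, is a four-membered ring of carbon atoms with a ketone in the ring and one ring double bond. Going round it atom by atom: C6 bears the methoxy group, has its double bond to C4, and has a single bond to C5. C4 bears one hydrogen and has a single bond to C9. C9 bears one hydrogen and the pyridine ring, attached through the carbon para to the pyridine nitrogen, and it is the one stereocentre drawn. C5 is the carbonyl carbon, double-bonded to its oxygen and singly bonded to both C6 and C9.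

Now the changes, as the two drawings give them. C5-C9 breaks, and the carbonyl carbon is cut from the stereocentre. C5-C6 rises to a double bond. C6-C4 drops to a single bond. C4-C9 rises to a double bond.

What is new in the product, `CO[C:6](=[C:5]=O)/[CH:4]=[CH:9]/c1ccncc1`: the chain is open, and C5 now bears just two neighbours, the oxygen and C6, each by a double bond, which makes it the central carbon of the ketene. The new alkene is drawn trans, with C6 and the pyridine ring on opposite sides of it, and C9 is a stereocentre no longer. The methoxy group and the pyridine ring have no bond on the list of changes.

In this class one molecule passes through the saddle point; level, geometries and harmonic frequencies: B3LYP-D3(BJ)/def2-SVP; an ideal gas, 298.15 K, 1 atm; barriers count from the minimum at the reactant end of the path. From electronic to Gibbs free energy a barrier adds three changes: zero-point energy, thermal enthalpy, and entropy times minus the temperature. 23.6 kcal/mol in electronic energy, 22.4 kcal/mol in free energy: a correction of -1.2 kcal/mol. 96 reactions counted for the class: a median correction of -1.4 kcal/mol, four in five between -2.0 kcal/mol and -1.0 kcal/mol; here it lies inside that range. Taking 1.4 kcal/mol off the electronic barrier of each of these reactions gave the one in free energy to within 0.6 kcal/mol in at least four cases in five: the margin to keep. Here: 23.6 kcal/mol less 1.4 kcal/mol leaves 22.2 kcal/mol, against 22.4 kcal/mol computed: 0.2 kcal/mol apart, inside the margin.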